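What sits at the reacting atoms in `FC(F)(F)c1ccc([N:2]=[N+:6]=[N-:7])cc1.[CH:8]#[CH:3]>>FC(F)(F)c1ccc(-[n:2]2[n:6][n:7][cH:3][cH:8]2)cc1`? N2 carries a benzene ring, and a trifluoromethyl group stands on the ring carbon opposite the azide. N7, at the far end of the nitrogen chain, carries no substituent. C8 and C3 each carry one hydrogen and nothing else.

As drawn, from left to right, this step is a 1,3-dipolar cycloaddition of an azide to an alkyne.

What are the two molecules? The azide is a chain of three nitrogens, N2, N6 and N7, joined by two drawn double bonds, with a formal positive charge on N6 and a formal negative charge on N7. The alkyne is the bare unit of C8 and C3, joined by a triple bond. Its two carbons are alike as drawn, and only the labels tell them apart.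

Which bonds form? Two new carbon-nitrogen bonds form, N2-C8 and N7-C3. Each end of the nitrogen chain is joined to one end of the alkyne.

Which bonds stay, and in what form? N2-N6 and N6-N7 are drawn double bonds in the azide and C8-C3 a drawn triple bond in the alkyne. Each remains a bond, at a reduced order, and no bond in this step breaks. The benzene ring and the trifluoromethyl group take no part in these changes.

What is new in the product? A five-membered ring of three adjacent nitrogens and two adjacent carbons now stands on the benzene ring, attached through N2. N2 now bears C8 beside the aryl group, N7 bears C3, and each of the two carbons keeps its hydrogen. The formal charges of the azide are gone.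

Electronic energies in the gas phase, barriers from the separated molecules; both levels on geometries from B3LYP-D3(BJ)/def2-SVP.

This step's barrier is 17.6 kcal/mol at B3LYP/def2-SVP and 13.5 kcal/mol at B3LYP-D3(BJ)/def2-SVP: it moves by -4.1 kcal/mol.

Of its class 131 steps are computed alike: for them that move has a median of -6.6 kcal/mol, and eight of ten lie between -8.0 kcal/mol and -5.2 kcal/mol: this step lies over the upper end of that span.

In eight of ten or more of these steps the class's median, added to the barrier at B3LYP/def2-SVP, gave the barrier at B3LYP-D3(BJ)/def2-SVP to within 1.4 kcal/mol: on a next step of the class computed alike allow for that much.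

This step's own sum, 11.0 kcal/mol, misses its barrier at B3LYP-D3(BJ)/def2-SVP by 2.5 kcal/mol: more than the allowance; taken as it is, the barrier at B3LYP/def2-SVP misses that at B3LYP-D3(BJ)/def2-SVP by 4.1 kcal/mol; this step is one of the 131 steps counted.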